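A: Start from the drawing, `CCOC(=O)/[CH:4]=[CH:7]/[CH2:9][O:1][C:2](OC)=[CH2:8]`. C2 carries a methoxy group and the methylene C8, and it is tied through O1 to the allylic C9. C4 bears the ethyl ester group and is double-bonded to C7.
B: Which bonds have to change to reach `CCOC(=O)[C@@H:4]([CH2:8][C:2](OC)=[O:1])[CH:7]=[CH2:9]`?
A: C8-C4 forms and O1-C9 breaks. C2-O1 rises to a double bond, and so does C9-C7. C8-C2 drops to a single bond, as does C7-C4. The reacting atoms form a ring of six atoms at the transition state, a chair, with the carbonyl group of the ethyl ester s-cis to the C7-C4 double bond.
B: What would one say before any number?
A: The forecaster reasoned that the methoxy group on C2 pushes density toward C8 and that this should ease the shift. It thought the ester group on C4 should stabilise the transition state, while the s-cis arrangement would add something to the climb. The forecaster expected a clear release of energy from turning the ketene acetal into an ester carbonyl, and it thought that the lost conjugation of the enoate would take something back.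
B: Then fix the convention.
A: Here it is: unless something else is named, an energy here is an electronic energy at ωB97M-V/def2-TZVP on geometries from B3LYP-D3(BJ)/def2-SVP in the gas phase, and a barrier is counted from the reactant at its lowest located minimum. For this saddle point the calculation finds a barrier in electronic energy above the reactant at its lowest located minimum at ωB97M-V/def2-TZVP//B3LYP-D3(BJ)/def2-SVP in the gas phase that comes to 25.7 kcal/mol.
B: And against the forecast?
A: On the height, the blind forecast of 23.0 kcal/mol for the barrier in electronic energy above the reactant at its lowest located minimum at ωB97M-V/def2-TZVP//B3LYP-D3(BJ)/def2-SVP in the gas phase lies 2.7 kcal/mol under the calculated value.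
B: What of the other kinds of energy?
A: For the zero-point step, going from electronic energy to electronic energy with zero-point energy at B3LYP-D3(BJ)/def2-SVP in the gas phase lowers the barrier, counted from the reactant at its lowest located minimum, by 1.4 kcal/mol. The enthalpy of activation is the difference in enthalpy between the saddle point and the reactant, thermal terms included. Here going from electronic energy to enthalpy at B3LYP-D3(BJ)/def2-SVP in the gas phase lowers the barrier, counted from the reactant at its lowest located minimum, by 1.6 kcal/mol.
B: The free energy?
A: The harmonic treatment yields a barrier in free energy (harmonic, 1 atm) above the reactant at its lowest located minimum at ωB97M-V/def2-TZVP//B3LYP-D3(BJ)/def2-SVP in the gas phase that comes to 25.0 kcal/mol. With the low modes handled after Grimme one gets a barrier in free energy (low modes after Grimme, 1 atm) above the reactant at its lowest located minimum at ωB97M-V/def2-TZVP//B3LYP-D3(BJ)/def2-SVP in the gas phase that comes to 24.6 kcal/mol. The other standard state leaves a barrier in free energy (harmonic, 1 M) above the reactant at its lowest located minimum at ωB97M-V/def2-TZVP//B3LYP-D3(BJ)/def2-SVP in the gas phase that comes to 25.0 kcal/mol.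
B: Same geometries, other levels?
A: With the saddle point and the minima on both sides kept as optimised at B3LYP-D3(BJ)/def2-SVP, the barrier in electronic energy above the reactant at its lowest located minimum in the gas phase comes to 20.5 kcal/mol at B3LYP-D3(BJ)/def2-SVP, 26.0 kcal/mol at M06-2X/6-31G(d), 26.8 kcal/mol at M06-2X/def2-TZVP, 25.9 kcal/mol at ωB97X-D/def2-TZVP and 25.7 kcal/mol at ωB97M-V/def2-TZVP.
B: One shift against the geometry's own level?
A: As an example, going from B3LYP-D3(BJ)/def2-SVP to M06-2X/def2-TZVP//B3LYP-D3(BJ)/def2-SVP, in electronic energy in the gas phase, raises the barrier, counted from the reactant at its lowest located minimum, by 6.3 kcal/mol.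
B: That leaves the two sides of the reaction.
A: The blind forecast of -20.0 kcal/mol for the reaction energy in electronic energy between the separate, relaxed molecules of the two sides at ωB97M-V/def2-TZVP//B3LYP-D3(BJ)/def2-SVP in the gas phase lies 14.7 kcal/mol over the calculated value.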